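Which bonds change in the step `C#[C:7][CH2:5][N:6](O)[C:8](C)=O>>O[N:6]=[CH2:5].C#[C:7][C:8](C)=O`, and how high is its barrier?

In the reactant `C#[C:7][CH2:5][N:6](O)[C:8](C)=O`, N6 carries three groups: a hydroxyl group, an acetyl group attached through its carbonyl carbon C8, and the methylene carbon C5. C5 also bears C7, the inner carbon of a terminal triple bond, and C8 bears a methyl group and the carbonyl oxygen. This step is classed by the bonds that change in it: a carbon-carbon bond forms, a carbon-carbon bond breaks, a carbon-nitrogen bond breaks and a carbon-nitrogen single bond becomes a double bond; the other members are steps that start from one molecule, taken from two public data sets and computed anew, that share this pattern. For the class it counts which bonds change and which of them share an atom, nothing else in the molecule; no member has more than 10 non-hydrogen atoms.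

The reactant is a single open-chain molecule, a hydroxamic acid whose nitrogen also bears a propargyl group. Two bonds break, C5-C7 and N6-C8, and one bond forms, C8-C7. C5-N6 rises to a double bond. At the saddle point, the reacting atoms C5, N6, C8 and C7 form a ring of four atoms. The step gives two molecules. One product, `[CH2:5]=[N:6]O`, is formaldehyde oxime, in which the new double bond joins C5 to N6 and C5 has lost its link to C7. The other product, `C#[C:7][C:8](C)=O`, is a ketone, in which the carbonyl carbon C8 now bears the alkyne carbon C7 where it bore N6.

The two barriers told here count from the minimum at the reactant end of the path; in this class one molecule passes through the saddle point; all at B3LYP-D3(BJ)/def2-SVP in the gas phase, the geometries and harmonic frequencies too. A barrier with zero-point energy is the electronic barrier plus the change in the energy that vibrations retain at absolute zero. This step's barrier goes from 85.4 kcal/mol in electronic energy to 82.2 kcal/mol with zero-point energy: by -3.2 kcal/mol. The class is counted over 151 steps: their median correction is -3.2 kcal/mol, and four in five of them fall between -4.2 kcal/mol and -2.4 kcal/mol; the step told here lies inside that range. An estimate for a further step of the class: its electronic barrier with 3.2 kcal/mol taken off, give or take 1.0 kcal/mol; at least four counted steps in five bear that out. On this step the rule predicts 82.2 kcal/mol, the calculation finds 82.2 kcal/mol, 0.0 kcal/mol away, inside the margin.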